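What the forecaster could see was the drawn reaction, `[H]/N=[C:5](\[OH:7])[C:1](C)(C)[C:9](N)=O>>C[C:1](C)=[C:5]=N.N[C:9](=O)[OH:7]`, the list of bonds that change, and the method to be used; what it could not see was any computed length, bond order, charge or energy. The reactant `[H]/N=[C:5](\[OH:7])[C:1](C)(C)[C:9](N)=O` carries on the quaternary carbon C1 two methyl groups, the imidic acid carbon C5 with its hydroxyl oxygen O7, and the amide carbon C9. On the product side stand two molecules, `C[C:1](C)=[C:5]=N` and `N[C:9](=O)[OH:7]`. Between the two drawings C9-O7 forms, C1-C9 breaks and C5-O7 breaks, and the single bond C1-C5 rises to a double bond. The reacting atoms C1, C5, O7 and C9 make up a ring of four atoms at the transition state.

From these drawings the forecaster reasoned toward a barrier. It reasoned that a four-membered arrangement would offer poor orbital overlap. It argued that two strong sigma bonds would have to be given up against one new sigma bond and one new pi bond. The amino group on C9 was thought to make that carbon a poorer target for O7, and the forecaster expected this to add to the cost. The methyl groups on C1 were expected to help the developing double bond somewhat. The forecaster concluded that the barrier should be high.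

On the look of the transition state, the forecaster assumed that the products would lie above the reactant in energy, and it inferred that the saddle point should therefore sit toward the product side. Both breaking bonds were expected to be substantially stretched there. The forecaster thought that the departure of the hydroxyl group from C5 would leave nitrilium-like character supported by the nitrogen, and it expected a long C5-O7 distance on that ground. For C1-C9 it pictured acylium-like character at C9 that the amino group could support, and it expected this bond to be the more elongated of the two.

The energies are electronic energies at B3LYP-D3/TZVP in the gas phase, each side as the set optimised it, each molecule on its own: the energies and the saddle point come from the RGD1 data set, which assigned the saddle point to this reaction with a trained classifier and reports no path followed from it at a DFT level. Ours are the bond orders (Wiberg, IAO basis) and the IAO charges, at B3LYP-D3(BJ)/def2-SVP on the set's geometries.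

The geometry of the four-membered ring comes before the energies. For the carbon-carbon bond that breaks, the optimised saddle point has a C1-C9 distance of 1.72 Å at the transition state. The forecast of 2.00 Å for C1-C9 was 0.28 Å too long. The carbon-oxygen bond that breaks is found with a C5-O7 distance of 2.15 Å. On this second length, the forecast of 1.95 Å for C5-O7 was 0.20 Å too short. The bond that forms shows a C9-O7 distance of 1.67 Å.

The bond orders describe the same picture in another currency: the bond order of C5-O7 at the transition state, 0.21, is smaller than that of C1-C9, 0.67. Expressed as shares of each bond's change between reactant and products, C5-O7 has made 80% of its change in bond order at the transition state, and C1-C9 has made 27% of its change in bond order. For the forming bond, C9-O7 has made 56% of its change in bond order. Over the set, the three forming and breaking bonds have made 55% of their change in bond order on average. As to where the saddle point stands between the two sides: the blind forecast that the transition state would be late does not hold: the saddle point is central.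

The energies remain. The products are computed with a reaction energy that comes to 30.7 kcal/mol. For the back reaction there is a reverse barrier above the separate products that comes to 40.8 kcal/mol. In the forward direction the calculation gives a barrier of 71.6 kcal/mol above the reactant. Here the blind forecast of 65.0 kcal/mol for the barrier was 6.6 kcal/mol too low.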